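`CO[CH2:4][C:8]1([N+:3](=[O:9])[O-:1])CCCCCC1>>CO[CH:4]=[C:8]1CCCCCC1.[N:3](=[O:9])[OH:1]`

`C1CCC[C:8]([CH3:4])([N+:3](=[O:9])[O-:1])CC1>>C1CCC[C:8](=[CH2:4])CC1.[N:3](=[O:9])[OH:1]`

As drawn, from left to right, either reaction is a five-centre loss of nitrous acid from a nitroalkane.

The methoxymethyl member and the methyl member start from the same frame. Each starting material has a seven-membered carbon ring, and that ring comes through intact. One ring carbon, C8, carries a nitro group: the nitrogen N3 with its two oxygens, O1 and O9. The same C8 also carries a side chain attached through C4, and C4 holds the hydrogen H4 that changes partners.

The bond changes are the same in both members. O1 takes up H4, so H4-O1 forms and H4-C4 breaks. C8-N3 breaks as well, which takes the nitrogen and its oxygens off the ring. C4-C8 rises to a double bond.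

The one group that is changed is the side chain on C8. In the methoxymethyl member, C4 bears a methoxy group and two hydrogens, H4 among them. In the methyl member, C4 bears three hydrogens, H4 again among them. The change therefore sits directly on C4, an atom whose bonds are being made and broken: a methoxy group in one member, a hydrogen in the other. The methoxy oxygen keeps both of its bonds.

The methoxymethyl member gives the ring with a double bond from C8 out to C4, and the methoxy group stays on C4. The methyl member gives the same ring with a plain methylene end at C4. Each also gives nitrous acid, made up of N3, O9, O1 and H4.

Both media use one set of geometries, optimised in the gas phase; both members' barriers are counted from the reactant at its lowest located minimum; the numbers compared are electronic energies at B3LYP-D3(BJ)/def2-SVP; at 1.0 kcal/mol or less a gap counts as too close to call.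

In the gas phase one finds a barrier of 42.7 kcal/mol for the methoxymethyl member and of 41.3 kcal/mol for the methyl member, a gap of 1.4 kcal/mol with the methyl member as the lower.

For the methoxymethyl member the barrier in a conductor-like polarizable continuum model of toluene is 42.4 kcal/mol, for the methyl member it is 41.0 kcal/mol; the gap is 1.4 kcal/mol, and the lower barrier is the methyl member's.

With the change of medium the methoxymethyl member's barrier moves by -0.3 kcal/mol and the methyl member's by -0.3 kcal/mol: taken as the methyl member's barrier less the methoxymethyl member's, the gap is -1.4 kcal/mol before the change and after, the same to the tenth.

Taking the counted pairs of the class together, 88 pairs of 93 reactions, a single barrier moves by a median of 0.2 kcal/mol, the gap of a pair by a median of 0.2 kcal/mol, signs left aside; eight of ten gaps stay within 0.5 kcal/mol; of the 46 pairs with a called gap in the gas phase the order is the same in the conductor-like model of toluene for 43, the other way round for none and too close to call for 3; this pair is among those counted.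

With a further pair of the class in view, take the gap in the gas phase as the estimate of the gap in the conductor-like model of toluene, usually to within 0.5 kcal/mol; a barrier by itself moves by 0.2 kcal/mol in the median, no further than a gap (0.2 kcal/mol); these numbers leave aside how near the continuum model comes to the truth.

Worked on this pair: a move of 0.0 kcal/mol, within the allowance of 0.5 kcal/mol; the methyl member has the lower barrier in the gas phase and in the conductor-like model of toluene alike: the order holds.

How often such an estimate holds was counted on some computed cases of the class; for further cases it may hold less often.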